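The bonds to be made and broken can be named from the labels of `CC(C)[C@@H:2]([CH:4]=[CH2:7])[O:3][C:5](C)=[CH2:1]>>CC(C)/[CH:2]=[CH:4]\[CH2:7][CH2:1][C:5](C)=[O:3]`: C1-C7 forms and O3-C2 breaks. The step drawn here, read from left to right, is a Claisen-type [3,3]-sigmatropic rearrangement of an allyl vinyl or allyl aryl ether, sulfide or amine. The reactant is an acyclic ether in which O3 links two carbon units. On one side stands C2, a stereocentre as drawn, which bears a hydrogen, an isopropyl group and the alkene carbon C4, whose double-bond partner is the terminal methylene carbon C7. On the other side stands C5, which bears a methyl group and is doubly bonded to the terminal methylene carbon C1. The new bond joins these two methylene ends, and both carbons are chain methylene groups in the product, an open-chain methyl ketone. C5-O3 rises to a double bond, which is the carbonyl group of that ketone, and C1-C5 drops to a single bond. C4-C7 drops to a single bond, and C2-C4 rises to a double bond. This alkene is drawn cis, with the isopropyl group on C2 and the chain through C7 on C4. In the product C2 is an alkene carbon and no stereocentre. The zero of every barrier is the reactant at its lowest located minimum; all barriers rest on electronic energies from B3LYP-D3(BJ)/def2-SVP; nothing was optimised in a solvent model: the gas-phase geometries are kept, and the energy in such a model is computed on them as they are. This step's barrier stands at 29.0 kcal/mol in the gas phase and at 27.8 kcal/mol in a conductor-like polarizable continuum model of acetonitrile; that makes a shift of -1.2 kcal/mol. Among the steps counted for the class, 2,229 in all, the shifts centre on a median of -1.2 kcal/mol, with eight of ten inside -2.1 kcal/mol to -0.2 kcal/mol; this step is one of the counted; it lies within that span. With a further step of the class in view, the estimate of the barrier in the conductor-like model of acetonitrile is the value in the gas phase less 1.2 kcal/mol; the margin that goes with the estimate is 1.0 kcal/mol, the farthest that the span runs from its median; the margin is as wide as the shift scatters in the class and says nothing of a model's accuracy; the margin of this class is larger than half of its median shift (1.0 kcal/mol against 1.2 kcal/mol): in eight of ten counted steps the barrier shifts the same way, by -2.1 kcal/mol at one end and -0.2 kcal/mol at the other. Put to this step, the rule gives 29.0 kcal/mol less 1.2 kcal/mol, or 27.8 kcal/mol: to the tenth the barrier computed in the conductor-like model of acetonitrile; with nothing taken off the gap would be 1.2 kcal/mol. The path computed for this step runs through the boat saddle point.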